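On seeing the two molecules, the forecaster thought of a cycloaddition in which a four-carbon diene adds across an aldehyde's carbon-oxygen double bond. The drawn structures allow that much to be checked by eye. The whole change is `FC(F)(F)[C:9]([CH:4]=[CH2:7])=[CH2:8].C1CC1[CH:2]=[O:3]>>FC(F)(F)[C:9]1=[CH:4][CH2:7][O:3][C@H:2](C2CC2)[CH2:8]1`. To name the players, partner A is `[CH2:7]=[CH:4][C:9](=[CH2:8])C(F)(F)F`, which bears C4, C7, C8 and C9, and partner B is `[O:3]=[CH:2]C1CC1`, which bears C2 and O3. C8-C2 forms and C7-O3 forms, which closes a six-membered ring holding one oxygen atom. C9 bears the trifluoromethyl group, and C2 bears the cyclopropyl ring.

What did the forecaster make of the pairing? The forecaster judged the two molecules to be poorly matched electronically. It reasoned that the trifluoromethyl group would pull electron density out of the diene and leave it a weak nucleophile. The forecaster thought that a plain alkyl aldehyde should be a weak electrophile, and that the cyclopropyl group would be only a mild donor. It reasoned that the union of two molecules in the gas phase should cost translational and rotational entropy, so the barrier was expected to be high. On the geometry, the forecaster argued that C2 would be the electrophilic end of the aldehyde, so electron flow should run from the diene into C2. The carbon-carbon contact was therefore expected to be the tighter one at the saddle point, and the carbon-oxygen contact was expected to trail at a longer distance. With one bond pictured as advanced and the other as open, the forecaster concluded that the transition state should sit midway between the two sides.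

What has to be known before any of this can be weighed? The geometry of the saddle point comes before everything else. The reacting atoms form a ring of six atoms there, in the exo arrangement. How close has the diene terminus come to the carbonyl carbon? The optimised structure has C8-C2 measuring 2.10 Å at the transition state. On that distance, the forecast of 2.05 Å for C8-C2 was 0.05 Å too short, which counts as a hit. For scale, the same contact ends as C8-C2 measuring 1.53 Å at the product end of the path. And the other end of the ring? There the calculation finds C7-O3 measuring 1.98 Å at the transition state. The forecast of 2.45 Å for C7-O3 was 0.47 Å too long. This contact ends as C7-O3 measuring 1.40 Å at the product end of the path.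

Distances to different elements are awkward to set side by side, and a second yardstick is needed. A word on definitions: charges are IAO charges and bond orders are Wiberg bond orders in the IAO basis, at B3LYP-D3(BJ)/def2-SVP. By that yardstick the bond order of C8-C2 at the transition state, 0.43, and that of C7-O3, 0.38, are about the same. How does the path itself run? The path runs in one stage, and along the path C8-C2 and C7-O3 change together. The saddle point also carries a synchronicity of 0.94 at the transition state. The four bonds that only change their order can be asked the same question. Within the diene, the computed values are a bond order of 1.42 for C8-C9 at the transition state, a bond order of 1.39 for C9-C4 and a bond order of 1.45 for C4-C7. The carbonyl group shows a bond order of 1.44 for C2-O3. How far along is the whole event? The two forming bonds have made 41% of their change in bond order on average. As to where the saddle point lies, the blind forecast that the transition state would be central holds: the transition state is central.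

What about the electronic match of the two molecules? The frontier orbitals speak to it: the gap from the HOMO of partner A to the LUMO of partner B at B3LYP-D3(BJ)/def2-SVP, 6.5 eV, is larger than the gap from the HOMO of partner B to the LUMO of partner A at B3LYP-D3(BJ)/def2-SVP, 5.4 eV.

Only the energies remain, and they need a convention: unless something else is named, an energy here is a free energy (harmonic, 1 atm) at M06-2X/def2-TZVP on geometries from B3LYP-D3(BJ)/def2-SVP in the gas phase, and a barrier is counted from the separated molecules. What does it cost to bend each molecule into its shape at the saddle point? The electronic distortion energy of partner A at B3LYP-D3(BJ)/def2-SVP in the gas phase, 26.7 kcal/mol, is larger than that of partner B, 14.0 kcal/mol. What comes back when the bent molecules meet? The 26.7 kcal/mol of electronic energy to distort partner A, the 14.0 kcal/mol of electronic energy to distort partner B and the electronic interaction energy of -17.1 kcal/mol between them add up to the barrier of 23.6 kcal/mol in electronic energy above the separated molecules at B3LYP-D3(BJ)/def2-SVP in the gas phase. Where does the product lie? The computed balance is a reaction energy of -9.1 kcal/mol in free energy (harmonic, 1 atm) between the separate, relaxed molecules of the two sides at M06-2X/def2-TZVP//B3LYP-D3(BJ)/def2-SVP in the gas phase. How high is the climb in the quantity that the forecaster was asked for? The answer is a barrier in free energy (harmonic, 1 atm) above the separated molecules at M06-2X/def2-TZVP//B3LYP-D3(BJ)/def2-SVP in the gas phase that comes to 42.7 kcal/mol. Set against that figure, the blind forecast of 30.0 kcal/mol for the barrier in free energy (harmonic, 1 atm) above the separated molecules at M06-2X/def2-TZVP//B3LYP-D3(BJ)/def2-SVP in the gas phase was 12.7 kcal/mol too low.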